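`Fc1cccc([B:6](c2cccc(F)c2)[CH2:8][C:7]#[N:9])c1`

The boron atom B6 carries two aryl rings, each with one fluorine, and a methylene carbon, C8. C8 is joined to C7, the carbon of the cyano group, and N9 is the nitrogen of that group. The reaction as drawn is `Fc1cccc([B:6](c2cccc(F)c2)[CH2:8][C:7]#[N:9])c1>>Fc1cccc([B:6](c2cccc(F)c2)[N:9]=[C:7]=[CH2:8])c1`. B6-N9 forms and B6-C8 breaks. C8-C7 rises to a double bond, and C7-N9 drops to a double bond.

The step drawn here, read from left to right, is a 1,3 shift of boron from carbon to nitrogen in alpha-boryl nitriles.

The forecaster reasoned that the fluorines on the two rings would leave B6 strongly electron-poor with an accessible empty orbital. It expected the lone pair of N9 to start donating into that orbital before B6-C8 would be seriously stretched, so B6-N9 should be forming ahead of the cleavage of B6-C8.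

The forecaster argued that the cyano group would let C8 carry negative character at low cost, and it expected one concerted stage with a single saddle and no separable intermediate.

The forecaster judged that a less stabilized functional group in the product and the strong new boron-nitrogen bond should roughly balance, so the transition state should lie near the middle of the path. The forecaster reasoned that a cyclic arrangement with a good boron acceptor should be hard but not forbidding, and it guessed a figure for the barrier from that.

From here on the calculation speaks. What follows is electronic energy at B3LYP-D3(BJ)/def2-SVP in the gas phase, with each barrier counted from the minimum at the reactant end of the path, wherever nothing else is named. Throughout, bond orders are Wiberg bond orders in the IAO basis.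

Where does the transition state lie? The transition state comes at 49% of the stretch of the path in which the bonds change. Now to B6 and its partners N9 and C8: once 49% of the stretch of the path in which the bonds change lies behind, the electronic energy at B3LYP-D3(BJ)/def2-SVP in the gas phase has come to 27.7 kcal/mol above the minimum at the reactant end of the path; B6-N9 measures 1.71 Å (bond order 0.60), B6-C8 measures 2.04 Å (0.45). The blind forecast that the transition state would be central holds: at the transition state the two forming and breaking bonds stand, on average, at 53% of their change in bond order; under 40% counts as early and over 60% as late, so it is central; the per cent of the stretch measures something else, the place on the way.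

How high is the barrier? The calculation gives a barrier of 26.3 kcal/mol in electronic energy above the minimum at the reactant end of the path at ωB97M-V/def2-TZVP//B3LYP-D3(BJ)/def2-SVP in the gas phase. For the path itself the figure is a barrier of 27.7 kcal/mol in electronic energy above the minimum at the reactant end of the path at B3LYP-D3(BJ)/def2-SVP in the gas phase. The blind forecast of 27.0 kcal/mol for the barrier in electronic energy above the minimum at the reactant end of the path at B3LYP-D3(BJ)/def2-SVP in the gas phase lies 0.7 kcal/mol under the calculated value and counts as a hit.

Do B6-N9 and B6-C8 change together, or one after the other? B6-N9 reaches half of its change at 51% of the stretch of the path in which the bonds change, and B6-C8 reaches half of its change at 45% of that stretch. The blind forecast that B6-N9 would change before B6-C8 along the path has the numbers leaning against it: they put B6-C8 ahead, though not by enough on every measure for a firm call.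

Turning to the shape of the path, the forecast that the path would run in one stage holds: the path runs in one stage.

Back at B6 and its bonds to N9 and C8, once 98% of the stretch of the path in which the bonds change lies behind, the electronic energy at B3LYP-D3(BJ)/def2-SVP in the gas phase has come to 10.8 kcal/mol above the minimum at the reactant end of the path; B6-N9 measures 1.48 Å (bond order 0.99), B6-C8 measures 3.11 Å (0.04).

At 98% of that stretch the path is not yet at its end: the energy there lies 18.7 kcal/mol above the minimum at the product end of the path. The step has a reaction energy that comes to -7.9 kcal/mol in electronic energy between the minima at the two ends of the path at B3LYP-D3(BJ)/def2-SVP in the gas phase.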